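Of the two bonds that close this ring, which one has come further by the time the system crosses its saddle point? You start from the reaction as drawn: `C[C:5](C#N)=[N+:2]=[N-:6].CS(=O)(=O)[C:9]#[N:1]>>CS(=O)(=O)[C:9]1=[N:1][N:6]=[N:2][C@:5]1(C)C#N`. As drawn, from left to right, this step is a 1,3-dipolar cycloaddition of a diazo compound to a nitrile. Partner A is `C[C:5](C#N)=[N+:2]=[N-:6]`, which bears N2, C5 and N6, and partner B is `CS(=O)(=O)[C:9]#[N:1]`, which bears N1 and C9.

Now read the structures with me. In partner A, C5 carries a methyl group and a cyano group and is double-bonded to N2, and N2 is double-bonded to the terminal N6. In partner B, C9 carries the methylsulfonyl group and is triply bonded to N1. Two bonds form, C5-C9 and N6-N1, and they close a five-membered ring of C5, C9, N1, N6 and N2. C5-N2 drops to a single bond, and C9-N1 is drawn as a double bond in the product.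

That leaves you several open questions. Do the two new bonds grow at one pace? Which partner gives electrons? What does it cost to bend each partner into shape? How high is the barrier, and where does the step end?

Begin with the geometry. The optimised saddle point has 2.00 Å for C5-C9 and 2.35 Å for N6-N1 at the transition state. The path ends with C5-C9 at 1.51 Å at the product end of the path and N6-N1 at 1.48 Å.

How far has each bond come? You need one convention here: by bond order is meant the Wiberg bond order in the IAO basis, by charge the IAO charge, at B3LYP-D3(BJ)/def2-SVP. The bond order of N6-N1 at the transition state, 0.23, is smaller than that of C5-C9, 0.42. C5-C9 stands at 44% of its change in bond order at the transition state, and N6-N1 stands at 24% of its change in bond order. There is the answer to our opening question: along the path N6-N1 lags behind C5-C9. What motion carries the system across? It is a mode with a single imaginary frequency of 395i cm-1. Of the stretching of the two forming bonds in the imaginary mode, C5-C9 makes up 81%.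

Where on the path are we? The two forming bonds have made 34% of their change in bond order on average at the transition state, and this is an early transition state. Is there an intermediate to look for? The path has a single stage.

Which way do the electrons go? Partner A has given up 0.25 e of charge at the transition state, and partner B has taken up 0.25 e of charge at the transition state. And the frontier orbitals? The gap from the HOMO of partner A to the LUMO of partner B at B3LYP-D3(BJ)/def2-SVP, 5.4 eV, is smaller than the gap from the HOMO of partner B to the LUMO of partner A at B3LYP-D3(BJ)/def2-SVP, 6.9 eV.

Now you can turn to energies. Keep this convention in mind: what follows is free energy (low modes after Grimme, 1 atm) at ωB97M-V/def2-TZVP on geometries from B3LYP-D3(BJ)/def2-SVP in the gas phase wherever nothing else is named, with each barrier counted from the separated molecules. How high is the climb? The calculation gives a barrier in free energy (low modes after Grimme, 1 atm) above the separated molecules at ωB97M-V/def2-TZVP//B3LYP-D3(BJ)/def2-SVP in the gas phase that comes to 26.5 kcal/mol.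

What about the bending of the partners? The electronic distortion energy of partner A at B3LYP-D3(BJ)/def2-SVP in the gas phase, 20.1 kcal/mol, is larger than that of partner B, 9.8 kcal/mol. The 20.1 kcal/mol of electronic energy to distort partner A, the 9.8 kcal/mol of electronic energy to distort partner B and the electronic interaction energy of -24.7 kcal/mol between them add up to the barrier of 5.2 kcal/mol in electronic energy above the separated molecules at B3LYP-D3(BJ)/def2-SVP in the gas phase.

And where does the step end? It closes with a 1.5 kcal/mol reaction energy in free energy (low modes after Grimme, 1 atm) between the separate, relaxed molecules of the two sides at ωB97M-V/def2-TZVP//B3LYP-D3(BJ)/def2-SVP in the gas phase.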